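What the forecaster could see was the structures, the bonds that change, the level, the medium and the question asked; what it could not see was any number of the calculation. Drawn with labels on the reacting atoms, the step is `C[S:1]Cc1ccco1.C=CC[CH2:9][Cl:2]>>C=CC[CH2:9][S@+:1](C)Cc1ccco1.[Cl-:2]`. As drawn, from left to right, this step is a bimolecular alkylation of a sulfide by an alkyl halide to a sulfonium salt. Partner A is `C[S:1]Cc1ccco1`, which bears S1, and partner B is `C=CC[CH2:9][Cl:2]`, which bears Cl2 and C9. In partner A, S1 bears a methyl group and a methylene group that joins it to a five-membered furan ring. In partner B, C9 is a methylene carbon bearing Cl2, and one further methylene group separates it from a terminal carbon-carbon double bond. Two bond changes are drawn: S1-C9 forms and C9-Cl2 breaks. On the product side S1 carries three carbon substituents and a formal positive charge, and Cl2 stands as chloride.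

The forecaster reasoned that C9 would behave as an unactivated primary site and that the double bond would be too remote to conjugate with it. The forecaster judged that the furan ring would neither strongly raise nor strongly depress the sulfur lone pair. It reasoned that S1 would be an ordinary soft and moderately good nucleophile toward saturated carbon. The forecaster thought the pairing would be sluggish because chloride would leave only moderately well and because charge would have to arise from neutral molecules. It argued that the polar continuum would stabilise the charge-separated transition state and the ionic products. It inferred a single figure for the barrier above the complex from these points. The forecaster pictured a transition state fairly symmetric in bond order and shifted in geometry toward the product on account of the large sulfur atom. It thought that C9-Cl2 would be clearly stretched and that S1-C9 would still be long, and it assumed a definite length for each. The forecaster concluded that charge separation and bond breaking would place the transition state at a central position.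

The calculation locates a saddle point with a single imaginary frequency of 375i cm-1, and the path has a single stage. Motion along that mode is shared: of the stretching of the two forming and breaking bonds in the imaginary mode, S1-C9 makes up 48%, and of the stretching of the two forming and breaking bonds in the imaginary mode, C9-Cl2 makes up 52%. On the breaking bond, the path opens with C9-Cl2 at 1.84 Å at the reactant end of the path, and next comes C9-Cl2 at 2.42 Å at the transition state. The forecast of 2.32 Å for C9-Cl2 was 0.10 Å too short, which counts as a hit. The forming bond ends the path with S1-C9 at 1.83 Å at the product end of the path, and next to it stands S1-C9 at 2.55 Å at the transition state. The forecast of 2.42 Å for S1-C9 was 0.13 Å too short, which counts as a hit.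

How far the two bonds have come is a question of bond orders, and charges are IAO charges and bond orders are Wiberg bond orders in the IAO basis, at B3LYP-D3(BJ)/ma-def2-SVP (with p functions on hydrogen). The optimised structure has a bond order of 0.36 for S1-C9 at the transition state and a bond order of 0.42 for C9-Cl2. Expressed as progress, S1-C9 stands at 37% of its change in bond order, and C9-Cl2 stands at 56% of its change in bond order. On average the two forming and breaking bonds stand at 46% of their change in bond order, beside a synchronicity of 0.79 at the transition state. The blind forecast that the transition state would be central holds: the saddle point is central.

Charge comes next. For the departing atom the calculation pairs Cl2 with a charge of -0.19 e at the reactant end of the path with Cl2 with a charge of -0.67 e at the transition state. For the attacking atom it pairs S1 with a charge of 0.04 e at the reactant end of the path with S1 with a charge of 0.24 e at the transition state. Between the partners, partner A has given up 0.29 e of charge at the transition state, and partner B has taken up 0.29 e of charge at the transition state.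

Energies now enter the account, and energies are given in electronic energy at M06-2X/def2-TZVP//B3LYP-D3(BJ)/ma-def2-SVP (with p functions on hydrogen) in a conductor-like polarizable continuum model of acetonitrile, unless something else is named, and a barrier is counted from the complex of the two partners; the geometries were optimised in that medium too. The frontier orbitals of the two partners come first in that account. On that side, the gap from the HOMO of partner A to the LUMO of partner B at B3LYP-D3(BJ)/ma-def2-SVP (with p functions on hydrogen), 6.0 eV, is smaller than the gap from the HOMO of partner B to the LUMO of partner A at B3LYP-D3(BJ)/ma-def2-SVP (with p functions on hydrogen), 6.8 eV. The next question is what it costs to bring each partner into its shape at the saddle point. The electronic distortion energy of partner B at B3LYP-D3(BJ)/ma-def2-SVP (with p functions on hydrogen) in a conductor-like polarizable continuum model of acetonitrile, 26.2 kcal/mol, is larger than that of partner A, 0.3 kcal/mol. Set against that stands an electronic interaction energy of -13.4 kcal/mol between the two distorted partners at the transition state at B3LYP-D3(BJ)/ma-def2-SVP (with p functions on hydrogen) in a conductor-like polarizable continuum model of acetonitrile. The continuum enters as well. Going from the gas phase to a conductor-like polarizable continuum model of acetonitrile at B3LYP-D3(BJ)/ma-def2-SVP (with p functions on hydrogen), both on the geometries optimised in a conductor-like polarizable continuum model of acetonitrile, in electronic energy, lowers the barrier, counted from the separated molecules, by 7.4 kcal/mol. The overall balance of the step is a -1.0 kcal/mol reaction energy in electronic energy between the minima at the two ends of the path at M06-2X/def2-TZVP//B3LYP-D3(BJ)/ma-def2-SVP (with p functions on hydrogen) in a conductor-like polarizable continuum model of acetonitrile. The last question is the computed height of the barrier. With the saddle point and the minima on both sides kept as optimised at B3LYP-D3(BJ)/ma-def2-SVP (with p functions on hydrogen), the barrier in electronic energy above the complex of the two partners in a conductor-like polarizable continuum model of acetonitrile comes to 17.3 kcal/mol at B3LYP-D3(BJ)/ma-def2-SVP (with p functions on hydrogen), 19.4 kcal/mol at B3LYP-D3(BJ)/def2-TZVP, 23.0 kcal/mol at PBE0-D3(BJ)/def2-TZVP, 25.7 kcal/mol at ωB97M-V/def2-TZVP and 26.3 kcal/mol at M06-2X/def2-TZVP. The blind forecast of 24.0 kcal/mol for the barrier in electronic energy above the complex of the two partners at M06-2X/def2-TZVP//B3LYP-D3(BJ)/ma-def2-SVP (with p functions on hydrogen) in a conductor-like polarizable continuum model of acetonitrile was 2.3 kcal/mol too low.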